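`CC(=O)O[C@:7]1(C)[CH2:3][CH:9]=[N:6]1>>CC(=O)O/[C:7](C)=[N:6]/[CH:9]=[CH2:3]`

`C[C@@:7]1(Oc2ccccc2)[CH2:3][CH:9]=[N:6]1>>C/[C:7](Oc1ccccc1)=[N:6]\[CH:9]=[CH2:3]`

Read from left to right, both reactions drawn here are of one class: each is a four-electron ring opening of a 1-azetine.

Both the acetoxy member and the phenoxy member start from a four-membered ring of three carbons and one nitrogen. In that ring N6 carries a double bond to C9 and a single bond to C7, and the methylene carbon C3 links C9 to C7. C7 bears a methyl group and a second substituent attached through oxygen. The bond change is the same in the two reactions: C3-C7 breaks, and the ring opens. No bond forms between atoms that were unbonded. C3-C9 rises to a double bond, N6-C7 rises to a double bond, and C9-N6 drops to a single bond. The one group that differs is the oxygen substituent on C7: an acetoxy group in the acetoxy member, a phenoxy group in the phenoxy member. That group sits directly on C7, one end of the bond that breaks. Each product is an open chain: C3 and C9 make up a vinyl group on N6, and N6 is doubly bonded to C7, which carries the methyl group and the oxygen substituent of its member.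

Both kinds of energy are computed on one set of geometries, optimised at B3LYP-D3(BJ)/def2-SVP, with the harmonic frequencies from there; gaps of 1.0 kcal/mol or less are left uncalled; for either member a barrier is the height above the reactant at its lowest located minimum; the barriers are given at B3LYP-D3(BJ)/def2-SVP, in the gas phase, all of them; for the free energies every molecule counts as an ideal gas at 1 atm and 298.15 K. The barriers in electronic energy are 28.8 kcal/mol for the acetoxy member and 25.5 kcal/mol for the phenoxy member; the gap is 3.3 kcal/mol, and the lower barrier is the phenoxy member's. For the acetoxy member the barrier in free energy is 27.4 kcal/mol, for the phenoxy member it is 23.8 kcal/mol: the two lie 3.6 kcal/mol apart, and the phenoxy member has the lower barrier. Between electronic energy and free energy the two barriers move by -1.4 kcal/mol (the acetoxy member) and -1.7 kcal/mol (the phenoxy member); the gap, the phenoxy member's barrier less the acetoxy member's, goes from -3.3 kcal/mol to -3.6 kcal/mol: a move of 0.3 kcal/mol. Across 399 counted pairs of 336 reactions in this class, barriers move by 1.6 kcal/mol in the median, gaps by 0.3 kcal/mol, each taken without its sign; in eight of ten pairs the gap moves by 0.7 kcal/mol at most; counted over the 266 pairs whose gap is called in electronic energy: the same order in free energy in 251, the other order in none, too close to call in 15; the count takes in this pair too. With a further pair of the class in view, take the gap in electronic energy as the estimate of the gap in free energy, usually to within 0.7 kcal/mol; a single barrier is another matter: its median move, 1.6 kcal/mol, is at least twice the gap's, 0.3 kcal/mol; what is counted is what the change of the kind of energy does to a pair's gap, not the error of the harmonic treatment. Worked on this pair: a move of 0.3 kcal/mol, within the allowance of 0.7 kcal/mol; the phenoxy member has the lower barrier in electronic energy and in free energy alike: the order holds.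

How often such an estimate holds was counted on some computed cases of the class; for further cases it may hold less often.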